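`C/[CH:9]=[N+:5](/C)[O-:3].NC(=O)[CH:7]=[CH2:2]>>C[C@H:9]1[N:5](C)[O:3][C@@H:7](C(N)=O)[CH2:2]1`

`C=C/[CH:9]=[N+:5](/C)[O-:3].NC(=O)[CH:7]=[CH2:2]>>C=C[C@@H:9]1[N:5](C)[O:3][C@H:7](C(N)=O)[CH2:2]1`

Read from left to right, both reactions drawn here are of one class: each is a 1,3-dipolar cycloaddition of a nitrone to an alkene.

Same in the methyl member and the vinyl member: the alkene, acrylamide, with its carbamoyl group on C7 and a methylene end at C2, and the nitrone core, where C9 is double-bonded to N5, N5 carries a methyl group and the positive charge, and O3 carries the negative charge. The same two bonds form in each reaction: C9-C2 and O3-C7. Carbon C9 of the nitrone ends up on the methylene end of the alkene, and its oxygen on the carbon with the carbamoyl group. C9-N5 drops to a single bond, and so does C2-C7. The one thing that differs is the group on C9: a methyl group in the methyl member, a vinyl group in the vinyl member. Note the spot: this group sits directly on a reacting atom, one that gains a bond. The vinyl group's own double bond is drawn intact in the product. Each product is a neutral isoxazolidine, a five-membered ring of O3, N5, C9, C2 and C7, with a methyl group on N5, the carbamoyl group on C7 and the varied group on C9.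

The numbers compared are barriers at B3LYP-D3(BJ)/def2-SVP in the gas phase; at 1.0 kcal/mol or less a gap counts as too close to call; for either member a barrier is the height above the separated molecules; both kinds of energy are asked on one set of geometries, optimised at B3LYP-D3(BJ)/def2-SVP, with the harmonic frequencies from there; 298.15 K and 1 atm, ideal gas, are the conditions of the free energies; at the saddle point the two molecules move as one: of two molecules' translation and rotation only one molecule's is left, and the free energy counts that loss where the electronic energy does not. The barriers in electronic energy are 3.0 kcal/mol for the methyl member and 6.7 kcal/mol for the vinyl member: the methyl member has the lower one, by 3.7 kcal/mol. In free energy the calculation gives 18.8 kcal/mol for the methyl member and 21.5 kcal/mol for the vinyl member, a gap of 2.7 kcal/mol with the methyl member as the lower. Between electronic energy and free energy the two barriers move by +15.8 kcal/mol (the methyl member) and +14.8 kcal/mol (the vinyl member); the vinyl member's barrier less the methyl member's makes a gap of +3.7 kcal/mol before the change and of +2.7 kcal/mol after, a move of 1.0 kcal/mol. Taking the counted pairs of the class together, 161 pairs of 208 reactions, barriers move by 14.5 kcal/mol in the median, gaps by 0.5 kcal/mol, each taken without its sign; in eight of ten pairs the gap moves by 0.8 kcal/mol at most; among the 97 pairs with a called gap in electronic energy the order is the same in free energy for 80, the other way round for none and too close to call for 17; this pair is among those counted. For a further pair of this class, the gap in electronic energy stands for the gap in free energy, give or take 0.8 kcal/mol in eight cases of ten; the barriers themselves move at least twice as far: 14.5 kcal/mol in the median against 0.5 kcal/mol; none of these numbers says how accurate the harmonic treatment is. With 1.0 kcal/mol, the move of this pair's gap lies beyond the 0.8 kcal/mol that eight of ten keep; and the order stands: the lower barrier is the methyl member's in electronic energy and in free energy.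

How often such an estimate holds was counted on some computed cases of the class; for further cases it may hold less often.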